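In `CC[N+:2](=[CH2:9])[O-:4].FC(F)[C:5]#[CH:8]>>CC[N:2]1[CH2:9][C:5](C(F)F)=[CH:8][O:4]1` two bonds have to be made, C9-C5 and O4-C8, and no atom leaves either molecule. What has to give way in the drawing is bond order. In the first reactant, C9 is a methylene end tied to N2 by a double bond, and C9-N2 drops to a single bond. In the second reactant, C5 and C8 are joined by a triple bond, and the product draws C5-C8 as a double bond. C5 carries the difluoromethyl group and C8 a hydrogen, and each of them finds its new partner: C5 bonds to C9, C8 bonds to O4. The formal charges on N2 and O4 are gone on the right, where N2, C9, C5, C8 and O4 make up a ring of five atoms, with the ethyl group still on N2.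

The step drawn here, read from left to right, is a 1,3-dipolar cycloaddition of a nitrone to an alkyne.

At the saddle point the reacting atoms form a ring of five atoms. That saddle point and the minima on both sides were optimised at B3LYP-D3(BJ)/def2-SVP, and each further level in this discussion is a single point on those geometries. Three questions are open. How high does the saddle point stand above the separated molecules at the level where it was found? What do the single points give for that barrier, and how far does each lie from the first value? What does each level give for the reaction energy? The discussion stays with this one saddle point and these levels.

Unless something else is named, an energy here is an electronic energy at B3LYP-D3(BJ)/def2-SVP in the gas phase, and a barrier is counted from the separated molecules. The optimised structures give a barrier in electronic energy above the separated molecules at B3LYP-D3(BJ)/def2-SVP in the gas phase that comes to 3.5 kcal/mol. For the step as a whole, the same treatment yields a reaction energy in electronic energy between the separate, relaxed molecules of the two sides at B3LYP-D3(BJ)/def2-SVP in the gas phase that comes to -56.0 kcal/mol.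

The single points come next, one level at a time, and PBE0-D3(BJ)/def2-TZVP is the first to take up. Its calculation yields a barrier in electronic energy above the separated molecules at PBE0-D3(BJ)/def2-TZVP//B3LYP-D3(BJ)/def2-SVP in the gas phase that comes to 6.8 kcal/mol. With B3LYP-D3(BJ)/def2-SVP as the reference, PBE0-D3(BJ)/def2-TZVP//B3LYP-D3(BJ)/def2-SVP gives a barrier, counted from the separated molecules, that is 3.3 kcal/mol higher, in electronic energy in the gas phase. For the step as a whole, this single point returns a reaction energy in electronic energy between the separate, relaxed molecules of the two sides at PBE0-D3(BJ)/def2-TZVP//B3LYP-D3(BJ)/def2-SVP in the gas phase that comes to -57.6 kcal/mol.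

What remains is ωB97X-D/6-311+G(d,p). Its single point on the same structures yields a barrier in electronic energy above the separated molecules at ωB97X-D/6-311+G(d,p)//B3LYP-D3(BJ)/def2-SVP in the gas phase that comes to 9.3 kcal/mol. With B3LYP-D3(BJ)/def2-SVP as the reference, ωB97X-D/6-311+G(d,p)//B3LYP-D3(BJ)/def2-SVP gives a barrier, counted from the separated molecules, that is 5.8 kcal/mol higher, in electronic energy in the gas phase. The step as a whole then comes out with a reaction energy in electronic energy between the separate, relaxed molecules of the two sides at ωB97X-D/6-311+G(d,p)//B3LYP-D3(BJ)/def2-SVP in the gas phase that comes to -55.0 kcal/mol.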